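Given `COC(=O)Oc1ccc[n:2]c1.C[C:4](=[O:5])[O:9][OH:8]>>COC(=O)Oc1ccc[n+:2]([O-:8])c1.C[C:4]([OH:5])=[O:9]`, the forecaster thought at once of an oxygen passing from the peroxide to the ring nitrogen in one concerted move. The step drawn here, read from left to right, is an oxidation of a pyridine at nitrogen to its N-oxide by a peracid. Partner A is `COC(=O)Oc1ccc[n:2]c1`, which bears N2, and partner B is `C[C:4](=[O:5])[O:9][OH:8]`, which bears H8, C4, O5, O8 and O9. Partner A carries a six-membered ring with one nitrogen, and its carbonate group stands on a ring carbon, with one ring carbon between that position and the nitrogen. In partner B, O8 bears H8 and is joined to O9, and O9 sits on C4, which also carries the carbonyl oxygen O5 and a methyl group. As drawn, N2-O8 and H8-O5 form, while O8-H8 and O8-O9 break. C4-O5 drops to a single bond and O9-C4 rises to a double bond.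

The forecaster pictured N2 attacking O8 along the line of O8-O9, with H8 moving across to O5 in the same move. The forecaster judged N2 a somewhat weaker nucleophile than the nitrogen of plain pyridine, because the oxygen on the ring should withdraw electrons through the bonds. The forecaster expected that to add to the barrier, and it reasoned that the proton shift would avoid a fully charged intermediate. The new bond from N2 to O8 should still be long at the transition state, because peroxide oxygen transfer should keep the nucleophile fairly far from the oxygen. It reasoned that O8-O9 would already be stretched by that point. The forecaster thought that O8-H8 would stay nearly intact, because the proton shift should finish only once the oxygen had committed to N2. The forecaster concluded that the transition state would sit near the middle of the path.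

Take the bond being made: the optimised structure has N2-O8 at 1.80 Å at the transition state, with N2-O8 at 1.29 Å at the product end of the path as its goal. The blind forecast of 1.97 Å for N2-O8 at the transition state turned out 0.17 Å too long. For the proton, the path opens with O8-H8 at 1.01 Å at the reactant end of the path and comes to O8-H8 at 1.02 Å at the transition state. The forecast of 1.03 Å for O8-H8 turned out 0.01 Å too long, which counts as a hit. The peroxide link runs from O8-O9 at 1.43 Å at the reactant end of the path to O8-O9 at 1.90 Å at the transition state. On the receiving oxygen, the calculation has H8-O5 at 1.57 Å and H8-O5 at 1.01 Å at the product end of the path.

On the orbital side, the two frontier levels that face each other are the HOMO of partner A at -7.0 eV at B3LYP-D3(BJ)/def2-SVP and the LUMO of partner B at -0.4 eV at B3LYP-D3(BJ)/def2-SVP. The gap from the HOMO of partner A to the LUMO of partner B at B3LYP-D3(BJ)/def2-SVP, 6.6 eV, and the gap from the HOMO of partner B to the LUMO of partner A at B3LYP-D3(BJ)/def2-SVP, 6.8 eV, are about the same.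

Next comes the cost of reaching that structure. Unless something else is named, barriers are counted from the separated molecules and given in electronic energy, in the gas phase, at ωB97X-D/def2-TZVP//B3LYP-D3(BJ)/def2-SVP. The price of bending each molecule into its shape for the crossing is the place to begin. The electronic distortion energy of partner A at B3LYP-D3(BJ)/def2-SVP in the gas phase, 1.4 kcal/mol, is smaller than that of partner B, 33.6 kcal/mol. Between the two, the calculation finds an electronic interaction energy of -21.6 kcal/mol between the two distorted partners at the transition state at B3LYP-D3(BJ)/def2-SVP in the gas phase. The step as a whole comes out at a reaction energy of -23.6 kcal/mol at ωB97X-D/def2-TZVP//B3LYP-D3(BJ)/def2-SVP in the gas phase, in electronic energy, between the separate, relaxed molecules of the two sides. A plain figure for the climb from the geometry calculation is a barrier of 13.5 kcal/mol at B3LYP-D3(BJ)/def2-SVP in the gas phase, in electronic energy, above the separated molecules. The climb on the home scale is a barrier of 23.4 kcal/mol at ωB97X-D/def2-TZVP//B3LYP-D3(BJ)/def2-SVP in the gas phase, in electronic energy, above the separated molecules. The blind forecast of 19.0 kcal/mol for the barrier in electronic energy above the separated molecules at ωB97X-D/def2-TZVP//B3LYP-D3(BJ)/def2-SVP in the gas phase turned out 4.4 kcal/mol too low.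

How far has each bond come by then? By bond order is meant the Wiberg bond order in the IAO basis, by charge the IAO charge, at B3LYP-D3(BJ)/def2-SVP. The path has a single stage. The two bonds being made stand at an N2-O8 bond order of 0.50 at the transition state and an H8-O5 bond order of 0.18. The two being broken show an O8-H8 bond order of 0.68 and an O8-O9 bond order of 0.44. In the acetyl part, the calculation has an O9-C4 bond order of 1.38 and a C4-O5 bond order of 1.52. N2-O8 has covered 38% of the way to its product bond order, and H8-O5 has covered 26% of the way to its product bond order. O8-H8 has covered 4% of the way to its product bond order, and O8-O9 has covered 55% of the way to its product bond order. One figure for how evenly the bonds move is a synchronicity of 0.66 at the transition state. The four forming and breaking bonds have made 31% of their change in bond order on average at the transition state. The blind forecast that the transition state would be central does not hold: the saddle point is early.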